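`COC(=O)[N-:6]/[N+:2](C)=[N:5]/C.COC[C:8]#[CH:4]>>COC[C:8]1=[CH:4][N:5](C)[N:2](C)[N:6]1C(=O)OC`

`COC(=O)[N-:6]/[N+:2](C)=[N:5]/C.C1CC1[C:8]#[CH:4]>>COC(=O)[N:6]1[N:2](C)[N:5](C)[CH:4]=[C:8]1C1CC1`

The two reactions drawn here belong to one class: read from left to right, each is a 1,3-dipolar cycloaddition of an azimine to an alkyne.

The single change between the two structures lies on C8 of the alkyne: the methoxymethyl member carries there a methylene group bound to an ether oxygen, whose other substituent is a methyl group, and the cyclopropyl member carries a three-membered carbon ring joined through one of its ring carbons. C8 gains a bond in the reaction, and the changed group sits directly on it. The other alkyne carbon, C4, holds a hydrogen and is triply bonded to C8. The azimine is the same in both members: a chain of three nitrogens in which N6 carries the methoxycarbonyl group and a formal negative charge, N2 carries a methyl group and a formal positive charge, and N5 carries a methyl group and is doubly bonded to N2. In both members two bonds form, N5-C4 and N6-C8, and no bond is lost outright. N5-N2 drops to a single bond, and C4-C8, triple in the alkyne, is drawn double in the product. Each product is a neutral five-membered ring of C8, C4, N5, N2 and N6, with methyl groups on N5 and N2, the methoxycarbonyl group on N6, a hydrogen on C4 and the changed group on C8.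

A gap is called only where it is larger than 1.0 kcal/mol; either member's barrier starts from the separated molecules; one set of geometries, from B3LYP-D3(BJ)/def2-SVP, serves both levels; the barriers are given in electronic energy, in the gas phase. The methoxymethyl member's barrier stands at 11.5 kcal/mol and the cyclopropyl member's at 14.1 kcal/mol at B3LYP/def2-SVP: the two lie 2.6 kcal/mol apart, and the methoxymethyl member has the lower barrier. At B3LYP-D3(BJ)/def2-SVP, the methoxymethyl member has a barrier of 3.3 kcal/mol and the cyclopropyl member one of 5.9 kcal/mol, a gap of 2.6 kcal/mol with the methoxymethyl member as the lower. Going from B3LYP/def2-SVP to B3LYP-D3(BJ)/def2-SVP, the barrier of the methoxymethyl member moves by -8.2 kcal/mol, that of the cyclopropyl member by -8.2 kcal/mol; the gap, the cyclopropyl member's barrier less the methoxymethyl member's, stays at +2.6 kcal/mol: unchanged to the tenth. Over 354 counted pairs, made of 297 reactions of this class, a gap moves by 0.4 kcal/mol in the median where a barrier moves by 8.6 kcal/mol (sizes alone), and by 0.8 kcal/mol or less in eight pairs of ten; where the gap is called at B3LYP/def2-SVP, in 214 pairs, the order holds at B3LYP-D3(BJ)/def2-SVP in 196, turns in 2 and is too close to call in 16; this pair is among those counted. Where a further pair of the class comes in, the estimate of the gap at B3LYP-D3(BJ)/def2-SVP is the gap at B3LYP/def2-SVP, to within 0.8 kcal/mol in eight cases of ten; a barrier by itself moves by 8.6 kcal/mol in the median, at least twice as far as a gap (0.4 kcal/mol); what is counted is what the change of level does to a pair's gap, not the error of either level. The gap of this pair moves by 0.0 kcal/mol, which lies within the 0.8 kcal/mol that covers eight cases of ten; and the order stands: the lower barrier is the methoxymethyl member's at B3LYP/def2-SVP and at B3LYP-D3(BJ)/def2-SVP.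

How often such an estimate holds was counted on some computed cases of the class; for further cases it may hold less often.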